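Notes to self on the ring closure of `CC(=O)[C:7]#[N+:8][O-:3]` with `FC(F)(F)[C:1]#[CH:6]`, giving `CC(=O)[c:7]1[n:8][o:3][c:1](C(F)(F)F)[cH:6]1`.

Start with what sits where. In the nitrile oxide the reacting atoms run C7, N8, O3 in a row. C7 carries the acetyl group, N8 has the formal positive charge and O3 the formal negative one, and O3 is the open end of the chain. In the alkyne, C1 carries the trifluoromethyl group and C6 carries only a hydrogen. In the product the acetyl carbon C7 is joined to the unsubstituted C6, and O3 is joined to the trifluoromethyl-bearing C1.

Bonds next. C7-C6 forms and O3-C1 forms, and these two close the ring. The product ring has five members: C7, N8, O3, C1, C6. The triple bond C7-N8 and the triple bond C6-C1 are each drawn at reduced order inside that ring. At the transition state the reacting atoms form a ring of five atoms as well.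

Open questions for the walk along the path. Where do the atoms of the two new bonds stand at the reactant end of the stretch, and what is the energy there? How high is the top, and where on the stretch does it lie? Do the two new bonds change together or one after the other? How do things look near the product end?

Conventions, once: by bond order is meant the Wiberg bond order in the IAO basis, by charge the IAO charge. For the energies, barriers are counted from the complex of the two partners; unless something else is named they are given in electronic energy, in the gas phase, at B3LYP-D3(BJ)/def2-SVP.

Reactant end. The things to look at are the two gaps between the partners, carbon to carbon and oxygen to carbon; at 2% of the stretch of the path in which the bonds change the electronic energy at B3LYP-D3(BJ)/def2-SVP in the gas phase is 8.8 kcal/mol above the complex of the two partners, with C7-C6 at 2.43 Å (bond order 0.08), O3-C1 at 2.67 Å (0.05).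

Now the top. As for its place, the transition state lies at 20% of the stretch of the path in which the bonds change. The calculation finds a barrier in electronic energy above the complex of the two partners at B3LYP-D3(BJ)/def2-SVP in the gas phase that comes to 11.8 kcal/mol. Redoing the energy on the same geometry yields a barrier in electronic energy above the complex of the two partners at ωB97M-V/def2-TZVP//B3LYP-D3(BJ)/def2-SVP in the gas phase that comes to 13.5 kcal/mol.

Is the path split into parts on the way over? Computed answer: the path has a single stage.

Then the sequence of the two ring-closing bonds. A handy marker for each is where its own change hits the midpoint. For the carbon-carbon contact, C7-C6 reaches half of its change at 38% of the stretch of the path in which the bonds change. For the oxygen-carbon contact, O3-C1 reaches half of its change at 58% of that stretch. Stated as an order, along the path O3-C1 lags behind C7-C6.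

Last, a look at the product side of the stretch. Check the same two distances again, with their bond orders, and the energy against the complex; at 75% of the stretch of the path in which the bonds change the electronic energy at B3LYP-D3(BJ)/def2-SVP in the gas phase is 34.5 kcal/mol below the complex of the two partners, with C7-C6 at 1.50 Å (bond order 1.07), O3-C1 at 1.86 Å (0.75).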